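In `c1ccc([C:3]#[N+:9][S-:1])cc1` a phenyl ring sits on C3, and C3 is joined through N9 to the terminal sulfur S1, which carries the formal negative charge while N9 carries the formal positive one. In `CS(=O)(=O)/[CH:6]=[CH:2]/C` a methylsulfonyl group sits on C6 and a methyl group on C2, and these two carbons share a double bond. Each end of the first molecule can bond to either alkene carbon, so two products are possible, each with a five-membered ring. One path, `c1ccc([C:3]#[N+:9][S-:1])cc1.CS(=O)(=O)/[CH:6]=[CH:2]/C>>CS(=O)(=O)[C@@H:6]1[S:1][N:9]=[C:3](c2ccccc2)[C@H:2]1C`, forms C3-C2 and S1-C6 and puts the methylsulfonyl-bearing carbon at sulfur. The other, `c1ccc([C:3]#[N+:9][S-:1])cc1.CS(=O)(=O)/[CH:6]=[CH:2]/C>>CS(=O)(=O)[C@H:6]1[C:3](c2ccccc2)=[N:9][S:1][C@@H:2]1C`, forms C3-C6 and S1-C2 and puts the methylsulfonyl-bearing carbon at carbon. On each path C2-C6 drops to a single bond and C3-N9 drops from a triple to a double bond.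

From the structures the forecaster reasoned that S1 would be the nucleophilic end of the dipole and C3 its electrophilic end. It reasoned that the methylsulfonyl group would polarise the double bond the opposite way and leave C2 as the electron-poor carbon. The methyl group on C2 was thought to be unable to overturn that polarisation. The forecaster expected that pairing S1 with C2 and C3 with C6 would suit the orbitals at both new bonds, while the rival pairing would fight them at both. The forecaster judged that the methylsulfonyl group beside C3 would trim the electronic gap, but that the orbital match would decide. The forecaster expected that the path forming S1-C2 and C3-C6 would have the lower barrier, and it guessed a definite size for the gap.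

What follows is electronic energy at ωB97M-V/def2-TZVP on geometries from B3LYP-D3(BJ)/def2-SVP in the gas phase, with each barrier counted from the separated molecules, wherever nothing else is named. The blind forecast that the methylsulfonyl-bearing carbon at carbon path would have the lower barrier holds: the barrier in electronic energy above the separated molecules at ωB97M-V/def2-TZVP//B3LYP-D3(BJ)/def2-SVP in the gas phase on the methylsulfonyl-bearing carbon at carbon path, 6.6 kcal/mol, is lower than that on the methylsulfonyl-bearing carbon at sulfur path, 7.8 kcal/mol. As for the size of the gap, the blind forecast of 2.0 kcal/mol for the gap by which the methylsulfonyl-bearing carbon at carbon path would lie below the other, both barriers taken in electronic energy above the separated molecules at ωB97M-V/def2-TZVP//B3LYP-D3(BJ)/def2-SVP in the gas phase, came out 0.8 kcal/mol too large, which counts as a hit. Set side by side, the barrier in electronic energy above the separated molecules at ωB97M-V/def2-TZVP//B3LYP-D3(BJ)/def2-SVP in the gas phase of the methylsulfonyl-bearing carbon at carbon path lies 1.2 kcal/mol below that of the methylsulfonyl-bearing carbon at sulfur path. The methylsulfonyl-bearing carbon at carbon path is favoured over the methylsulfonyl-bearing carbon at sulfur path, of the paths computed.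

Attention now turns to the transition states themselves, and bond orders are Wiberg bond orders in the IAO basis and charges are IAO charges, at B3LYP-D3(BJ)/def2-SVP. The transition state is early in both paths. The two paths are about the same in the mean share of their change in bond order that the two forming bonds have made and the charge on C3, all at the transition state. For the balance between the two new bonds of each path, the synchronicity at the transition state of the methylsulfonyl-bearing carbon at carbon path, 0.83, is smaller than that at the transition state of the methylsulfonyl-bearing carbon at sulfur path, 0.95. At the sulfur terminus, the charge on S1 at the transition state of the methylsulfonyl-bearing carbon at carbon path, 0.07 e, is more negative than that at the transition state of the methylsulfonyl-bearing carbon at sulfur path, 0.10 e. The two alkene carbons are the next atoms to inspect. The path joining S1 to C6 has -0.40 e on C6 at the transition state of the methylsulfonyl-bearing carbon at sulfur path and -0.13 e on C2. The path joining S1 to C2 has -0.44 e on C6 at the transition state of the methylsulfonyl-bearing carbon at carbon path and -0.11 e on C2.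

Two further comparisons complete the account of the fork. Between the starting molecules and the two ring products, the reaction energy in electronic energy between the separate, relaxed molecules of the two sides at ωB97M-V/def2-TZVP//B3LYP-D3(BJ)/def2-SVP in the gas phase on the methylsulfonyl-bearing carbon at carbon path, -51.9 kcal/mol, is higher than that on the methylsulfonyl-bearing carbon at sulfur path, -53.1 kcal/mol. For the method behind the geometries, the barrier in electronic energy above the separated molecules at B3LYP-D3(BJ)/def2-SVP in the gas phase on the methylsulfonyl-bearing carbon at sulfur path, 2.1 kcal/mol, is higher than that on the methylsulfonyl-bearing carbon at carbon path, 0.6 kcal/mol.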